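`CC[N+:5](=[CH2:4])[O-:9].CC[C:6]#[C:2]C(C)=O`

The ring in which the bonds change has five atoms, C4, N5, O9, C6 and C2, and the reaction as drawn is `CC[N+:5](=[CH2:4])[O-:9].CC[C:6]#[C:2]C(C)=O>>CC[N:5]1[CH2:4][C:2](C(C)=O)=[C:6](CC)[O:9]1`. The step drawn here, read from left to right, is a 1,3-dipolar cycloaddition of a nitrone to an alkyne. The left side holds two molecules. The nitrone `[CH2:4]=[N+:5]([O-:9])CC` has a three-atom chain that runs from the methylene carbon C4, double-bonded to N5, to O9. N5 carries the formal positive charge and an ethyl group, and O9 carries the formal negative charge. The alkyne `CC[C:6]#[C:2]C(C)=O` has its triple bond between C6 and C2; C6 bears an ethyl group, and C2 bears an acetyl group, whose carbonyl carbon is attached directly to C2. The right side holds one molecule, `CC[C:6]1=[C:2](C(C)=O)[CH2:4][N:5](CC)[O:9]1`, a neutral ring with no formal charge on N5 or O9. Two bonds are new there. C4-C2 closes one end of the ring, joining the methylene carbon to the alkyne carbon that bears the acetyl group. O9-C6 closes the other end, joining the oxygen to the alkyne carbon that bears the ethyl group. C4-N5 drops to a single bond. C2-C6, a triple bond on the left, is a double bond on the right, and it is the one double bond of the ring. The level is B3LYP-D3(BJ)/def2-SVP in the gas phase, for geometries and harmonic frequencies too; throughout this class two molecules become one; a reaction energy here is the product side's energy less the reactant side's, taken between the separate, relaxed molecules of the two sides. This step's reaction energy: -57.8 kcal/mol in electronic energy, -53.6 kcal/mol with zero-point energy; the correction is +4.2 kcal/mol. The correction is a change in zero-point energy, the energy that every vibration keeps even at absolute zero: two molecules end as one, so free motion has turned into further vibrations, and the product side holds more zero-point energy. Whatever the class, over 22,029 computed steps in which two molecules become one, the largest with 28 non-hydrogen atoms, the corrections have their median at +4.5 kcal/mol; +3.4 kcal/mol to +5.6 kcal/mol holds four in five; without a class to go by, the estimate is the electronic reaction energy plus 4.5 kcal/mol, give or take 1.1 kcal/mol. That margin comes from the classes counted, most of them cycloadditions, and holds less often outside them. In this one class 424 steps are counted: median correction +3.9 kcal/mol, four fifths of them between +3.3 kcal/mol and +4.3 kcal/mol; the step told here stands inside that range. On a further step of the class the estimate of the reaction energy with zero-point energy is its electronic reaction energy plus 3.9 kcal/mol, give or take 0.6 kcal/mol, as far as that range reaches from the median; the margins told here describe the correction's spread, not the reaction energy's accuracy. The coarser rule, worked on this step, gives -53.3 kcal/mol where the calculation has -53.6 kcal/mol: 0.3 kcal/mol apart, inside the coarser rule's margin of 1.1 kcal/mol. Worked with the class's median, -57.8 kcal/mol plus 3.9 kcal/mol comes to -53.9 kcal/mol, 0.3 kcal/mol from the computed -53.6 kcal/mol, inside the class's margin of 0.6 kcal/mol; on this step neither rule is the closer.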